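`C[C:1](=O)[OH:7].C[CH2:9]C>>C[C:1](=O)[CH:9](C)C.[OH2:7]` Of the four bonds that change, has the bond between the central carbon of propane and its hydrogen come furthest at the transition state, or the bond between the carbonyl carbon and the hydroxyl oxygen of acetic acid? As drawn, acetic acid `C[C:1](=O)[OH:7]` and propane `C[CH2:9]C` give the ketone `C[C:1](=O)[CH:9](C)C` and water `[OH2:7]`. C9-C1 and H9-O7 form; C9-H9 and C1-O7 break. The reacting atoms close a ring of four atoms at the transition state. In the computed path, each end of the path is one complex in which the molecules lie side by side.

The Wiberg bond orders (IAO basis, at B3LYP-D3(BJ)/def2-SVP) of the bonds that change, each at the reactant end of the path, at the transition state and at the product end: C9-C1 0.00, 0.38, 0.96; H9-O7 0.00, 0.38, 0.89; C9-H9 0.95, 0.34, 0.00; C1-O7 1.09, 0.45, 0.00. Among the bonds that form or break the one furthest along at the transition state is C9-H9, which breaks, at 64% of its change in bond order; the one least far along is C9-C1, which forms, at 39%. C9 is the secondary carbon of propane, flanked by two methyl groups; H9 is one of its hydrogens, and C1 is the carbonyl carbon of the acid, which also bears a methyl group. Over the bonds that form or break (C9-C1, H9-O7, C9-H9 and C1-O7) the synchronicity at the transition state comes to 0.87; at 1 all of them would have gone through the same share of their change in bond order.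

The IAO charges on the named atoms, at B3LYP-D3(BJ)/def2-SVP, in e, again at the reactant end of the path, the transition state and the product end: C9 -0.22, -0.25, -0.13; H9 0.12, 0.30, 0.33; O7 -0.47, -0.63, -0.70; C1 0.53, 0.46, 0.40. O7 is the hydroxyl oxygen of the carboxyl group, bonded to C1 in the acid and to H9 in the water molecule, and on the way to the transition state O7 has become more negative by 0.16 e: the largest such shift among the named atoms. H9 is attached to C9 in propane and to O7 in the water molecule, and the largest shift toward positive charge among the named atoms on the way to the transition state is H9's: 0.18 e. The Wiberg orders of an atom's own changing bonds, summed at the reactant end of the path, then at the transition state, then at the product end: O7 (H9-O7 and C1-O7): 1.09, 0.83, 0.89, with a value at the transition state that is neither its lowest nor its highest by as much as 0.10; H9 (H9-O7 and C9-H9): 0.95, 0.72, 0.89, with its lowest value at the transition state. For this exchange of the hydroxyl group at C1 against the isopropyl group, the calculation gives a 78.6 kcal/mol barrier in electronic energy above the separated molecules at ωB97M-V/def2-TZVP//B3LYP-D3(BJ)/def2-SVP in the gas phase.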